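A: Start with what is drawn. `CC(=O)N(C)[C:6]1=[CH:8][CH2:7][O:4][C:2](=O)[CH2:1]1` is a six-membered ring that holds an ester group. C2 is the carbonyl carbon, bonded to the ring oxygen O4 on one side and to the methylene C1 on the other. O4 carries the methylene C7, and C7 is bonded to C8, which is doubly bonded to C6.

B: And C6 closes the ring back to C1. What sits on C6 outside the ring?

A: The nitrogen of an amide, with a methyl group on the nitrogen and an acetyl group beside it. So C7 is an allylic carbon bonded to oxygen, and C1 stands between the ring double bond and the carbonyl carbon.

B: The products?

A: `CC(=O)N(C)[C:6]([CH:8]=[CH2:7])=[CH2:1]` and `O=[C:2]=[O:4]`. Two ring bonds go: C1-C2 breaks and C7-O4 breaks. Around them the drawing shifts. C1-C6 rises to a double bond, C8-C7 rises to a double bond, O4-C2 rises to a double bond, and C6-C8 drops to a single bond.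

B: Then the open questions. Where on the path does the transition state lie? How high is it? And do the two breaking bonds go in step or one after the other?

A: Two conventions are needed to follow the path. For the bonds, charges are IAO charges and bond orders are Wiberg bond orders in the IAO basis. For the energies, unless something else is named, an energy here is an electronic energy at B3LYP-D3(BJ)/def2-SVP in the gas phase, and a barrier is counted from the minimum at the reactant end of the path.

B: Go to the top of the path. What do the two breaking bonds look like there?

A: In the calculation, at 49% of the stretch of the path in which the bonds change the electronic energy at B3LYP-D3(BJ)/def2-SVP in the gas phase is 32.4 kcal/mol above the minimum at the reactant end of the path, with C1-C2 at 1.68 Å (bond order 0.72), C7-O4 at 2.25 Å (0.25).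

B: Is that point the transition state itself?

A: Yes: the transition state lies at 49% of the stretch of the path in which the bonds change.

B: So the height of the climb is fixed. State it properly, and give the second level as well.

A: The path's own value is a 32.4 kcal/mol barrier in electronic energy above the minimum at the reactant end of the path at B3LYP-D3(BJ)/def2-SVP in the gas phase. A single-point energy on the same geometries yields a 37.6 kcal/mol barrier in electronic energy above the minimum at the reactant end of the path at ωB97M-V/def2-TZVP//B3LYP-D3(BJ)/def2-SVP in the gas phase.

B: Now move past the top, toward the products. The thing to watch is what remains between the carbonyl carbon and its methylene neighbour, and what remains between the ring oxygen and the allylic carbon.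

A: Further on, at 74% of the stretch of the path in which the bonds change the electronic energy at B3LYP-D3(BJ)/def2-SVP in the gas phase is 27.0 kcal/mol above the minimum at the reactant end of the path, with C1-C2 at 1.96 Å (bond order 0.37), C7-O4 at 2.50 Å (0.06).

B: Is there a marker for each bond on its own, a place on the path at which its change can be located?

A: There is one for each. For the carbon-oxygen bond, C7-O4 is half changed at 33% of the stretch of the path in which the bonds change. For the carbon-carbon bond, C1-C2 is half changed at 67% of that stretch.

B: Does the path pause anywhere between those two markers, with an intermediate of its own?

A: The computed profile settles that: the path runs in one stage.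

B: That leaves the question of sequence for the two breaking bonds.

A: On that, along the path C1-C2 lags behind C7-O4.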